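Start with the ether as drawn, `CC(=O)c1ccc(/[CH:1]=[CH:3]/[O:4][CH2:7][CH:8]=[CH2:9])cc1`. C1 and C3 are the two carbons of a double bond, and C1 bears a benzene ring. That ring carries an acetyl group at the position para to C1. C3 bears one hydrogen and is bonded to O4, and the ring on C1 and O4 on C3 stand trans across the double bond. O4 is bonded in turn to C7, a methylene carbon, and C7 to C8. C8 is double-bonded to C9, a methylene end. Read as a chain, C1, C3, O4, C7, C8 and C9 are six atoms in a row, with C1 and C9 at its ends. The benzene ring on C1 is the one group on this chain other than hydrogen.

What happens to these six atoms? The reaction as drawn is `CC(=O)c1ccc(/[CH:1]=[CH:3]/[O:4][CH2:7][CH:8]=[CH2:9])cc1>>CC(=O)c1ccc([C@@H:1]([CH2:9][CH:8]=[CH2:7])[CH:3]=[O:4])cc1`. C1-C9 forms and O4-C7 breaks. C3-O4 rises to a double bond, and C7-C8 rises to a double bond. C1-C3 drops to a single bond, and C8-C9 drops to a single bond. C3 ends as the carbon of an aldehyde group, and C1 ends as a stereocentre.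

Where does the fork lie? Both paths make and break the same bonds, and they go by the shape of their transition states. In the boat, the six atoms of the ring lie roughly as in the boat form of cyclohexane; in the chair, roughly as in its chair form. The boat path is drawn ending at `[CH2:7]=[CH:8][CH2:9][C@@H:1]([CH:3]=[O:4])c1ccc(C(C)=O)cc1` and the chair path at `[CH2:7]=[CH:8][CH2:9][C@H:1]([CH:3]=[O:4])c1ccc(C(C)=O)cc1`. These are mirror images, and the hand drawn is arbitrary: the ether is achiral, so each path gives both.

Which of the two should have the lower barrier? The forecaster reasoned that the chair would stagger the six atoms. The forecaster thought that the boat would suffer eclipsing along its two sides. It reasoned that the ring on C1 would cost the chair no penalty, and that the acetyl group would act about equally in both geometries. The forecaster expected that the chair path would have the lower barrier, and it judged that the gap could be given as a single figure.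

What follows is electronic energy at ωB97M-V/def2-TZVP on geometries from B3LYP-D3(BJ)/def2-SVP in the gas phase wherever nothing else is named, with each barrier counted from the reactant at its lowest located minimum. The blind forecast that the chair path would have the lower barrier holds: the barrier in electronic energy above the reactant at its lowest located minimum at ωB97M-V/def2-TZVP//B3LYP-D3(BJ)/def2-SVP in the gas phase on the chair path, 31.8 kcal/mol, is lower than that on the boat path, 35.8 kcal/mol. The size of the gap comes next. The blind forecast of 3.5 kcal/mol for the gap by which the chair path would lie below the other, both barriers taken in electronic energy above the reactant at its lowest located minimum at ωB97M-V/def2-TZVP//B3LYP-D3(BJ)/def2-SVP in the gas phase, came out 0.5 kcal/mol too small, which counts as a hit.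

Now the two paths side by side. The chair path is favoured over the boat path, of the paths computed, and the barrier in electronic energy above the reactant at its lowest located minimum at ωB97M-V/def2-TZVP//B3LYP-D3(BJ)/def2-SVP in the gas phase of the boat path lies 4.0 kcal/mol above that of the chair path. The same two saddle points have a second pair of barriers. The barrier in electronic energy above the reactant at its lowest located minimum at B3LYP-D3(BJ)/def2-SVP in the gas phase on the boat path, 29.7 kcal/mol, is higher than that on the chair path, 26.5 kcal/mol. The two products come next. The reaction energy in electronic energy between the separate, relaxed molecules of the two sides at ωB97M-V/def2-TZVP//B3LYP-D3(BJ)/def2-SVP in the gas phase on the chair path, -15.5 kcal/mol, and that on the boat path, -16.0 kcal/mol, are about the same. The small gap between them can only come from the conformers computed.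

What do the saddle points look like? The calculation has C1-C9 at 2.46 Å and O4-C7 at 2.03 Å at the boat transition state. Its rival shows C1-C9 at 2.39 Å and O4-C7 at 1.97 Å at the chair transition state. Set side by side, O4-C7 at the chair transition state, 1.97 Å, is shorter than that bond at the boat transition state, 2.03 Å.

How far have the two bonds come? The bond orders are of Wiberg's kind, in the IAO basis, at B3LYP-D3(BJ)/def2-SVP. C1-C9 has covered 25% of the way to its product bond order at the boat transition state, and O4-C7 has covered 63% of the way to its product bond order. At the boat transition state, C1-C9 is less advanced than O4-C7. On the chair path, C1-C9 has covered 28% of the way to its product bond order at the chair transition state, and O4-C7 has covered 58% of the way to its product bond order. At the chair transition state, C1-C9 is less advanced than O4-C7. The share of its change in bond order that C1-C9 has made at the chair transition state, 28%, and that at the boat transition state, 25%, are about the same.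

Where along the path do the saddle points stand? The transition state is central in both paths.

And the C1-C9 distance at the transition state, does it go with the barrier?

In this pair the lower barrier in electronic energy above the reactant at its lowest located minimum at ωB97M-V/def2-TZVP//B3LYP-D3(BJ)/def2-SVP in the gas phase goes with the shorter C1-C9 distance at the transition state.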